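Both paths start from the same two molecules. One is the azide `N#CC[N:3]=[N+:5]=[N-:7]`. Its chain of nitrogens runs N3, N5, N7, and the cyanomethyl group stands on N3. The other is the terminal alkyne `Clc1ccc(C[C:2]#[CH:1])cc1`. C2 carries the chlorobenzyl group and C1 carries a hydrogen. Both paths join the two ends of the azide to the two alkyne carbons. Both end in a five-membered ring of three nitrogens and two carbons. Nothing breaks in either drawing: the nitrogen chain stays in one piece, and C1 stays bonded to C2. N5 takes on no new partner. So the fork comes down to one thing, which nitrogen goes to which carbon.

I take the substituted carbon at substituted nitrogen path first. It is drawn as `N#CC[N:3]=[N+:5]=[N-:7].Clc1ccc(C[C:2]#[CH:1])cc1>>N#CC[n:3]1[n:5][n:7][cH:1][c:2]1Cc1ccc(Cl)cc1`. Two bonds form: N3-C2 and N7-C1. The two substituted atoms bond to each other, and C1 goes to the bare end of the azide. The product is `N#CCn1nncc1Cc1ccc(Cl)cc1`, with the two groups on neighbouring ring atoms.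

Now the substituted carbon at terminal nitrogen path, drawn as `N#CC[N:3]=[N+:5]=[N-:7].Clc1ccc(C[C:2]#[CH:1])cc1>>N#CC[n:3]1[n:5][n:7][c:2](Cc2ccc(Cl)cc2)[cH:1]1`. The pairing swaps. Two bonds form again, this time N3-C1 and N7-C2. The product is `N#CC[n:3]1[cH:1][c:2](Cc2ccc(Cl)cc2)[n:7][n:5]1`. C1 is now the ring atom between N3 and C2, and the two groups are no longer neighbours.

That leaves me three questions. How far have the new bonds come at each transition state? How high is each barrier? Which path has the smaller one?

I need a measure of bond progress, and I settle on bond orders. The bond orders are of Wiberg's kind, in the IAO basis, at B3LYP-D3(BJ)/def2-SVP.

I begin with the substituted carbon at substituted nitrogen path. At its transition state the reacting atoms form a ring of five atoms. In the optimised structure, N7-C1 at the transition state of the substituted carbon at substituted nitrogen path, 2.11 Å, is shorter than N3-C2, 2.26 Å. How far has each bond come by then? N3-C2 has covered 19% of the way to its product bond order at the transition state of the substituted carbon at substituted nitrogen path, and N7-C1 has covered 24% of the way to its product bond order.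

I move to the rival saddle point and ask the same two things. There, N3-C1 at the transition state of the substituted carbon at terminal nitrogen path, 2.22 Å, is longer than N7-C2, 2.18 Å. On bond order, N3-C1 has covered 21% of the way to its product bond order at the transition state of the substituted carbon at terminal nitrogen path, and N7-C2 has covered 22% of the way to its product bond order.

Geometry is done, so I turn to energies. Energies are given in electronic energy at ωB97M-V/def2-TZVP//B3LYP-D3(BJ)/def2-SVP in the gas phase and a barrier is counted from the separated molecules, unless something else is named. Now I can put the two barriers side by side: going from the substituted carbon at substituted nitrogen path to the substituted carbon at terminal nitrogen path raises the barrier in electronic energy above the separated molecules at ωB97M-V/def2-TZVP//B3LYP-D3(BJ)/def2-SVP in the gas phase by 3.3 kcal/mol, from 16.2 kcal/mol to 19.5 kcal/mol. That answers the question of the fork. The substituted carbon at substituted nitrogen path is favoured over the substituted carbon at terminal nitrogen path, of the paths computed.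

What sets the two transition states apart? I go one question at a time. Do the two new bonds keep pace on the terminal nitrogen path? At the transition state of the substituted carbon at terminal nitrogen path, N7-C2 and N3-C1 are about equally far along. Where do the two saddle points stand along their paths? The transition state is early in both paths.

Next I go to the far end of each path, the two ring products. What reaction energy does each one have? The reaction energy in electronic energy between the separate, relaxed molecules of the two sides at ωB97M-V/def2-TZVP//B3LYP-D3(BJ)/def2-SVP in the gas phase on the substituted carbon at terminal nitrogen path, -74.3 kcal/mol, is higher than that on the substituted carbon at substituted nitrogen path, -77.0 kcal/mol.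

One comparison of barriers remains, and I end with it. The barrier in electronic energy above the separated molecules at B3LYP-D3(BJ)/def2-SVP in the gas phase on the substituted carbon at terminal nitrogen path, 13.4 kcal/mol, is higher than that on the substituted carbon at substituted nitrogen path, 9.3 kcal/mol.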